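Start with what sits around the reacting atoms in the step as drawn: `C1CC1[C@@H]1C[C@H:3]2[N:9]=[N:7][C@@H:6]1[CH:5]=[N:4]2>>C1CC1[C@@H]1C[CH:3]=[N:4][CH:5]=[CH:6]1.[N:7]#[N:9]`. Read the left-hand structure atom by atom, and use the labels as you go. C3 and C6 are the two bridgehead carbons. The bridge between them is made of the two nitrogens N7 and N9, joined by a double bond. C3 carries N9, the imine nitrogen N4, a methylene group and one hydrogen. C6 carries N7, the imine carbon C5, one hydrogen and the ring carbon that bears the cyclopropyl group. So the cyclopropyl group sits right next to C6, and the methylene group links its carbon to C3. On the other side of the ring run N4 and C5, joined by a double bond. Each bridgehead therefore touches a different end of the imine: C3 its nitrogen end, C6 its carbon end.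

What changes on the way to the right-hand side? Two bonds break, C6-N7 and N9-C3. No bond forms between atoms that were apart. N7-N9 ends up as the triple bond of dinitrogen, which leaves the ring. In the ring that stays behind, C3-N4 rises to a double bond, C6-C5 rises to a double bond, and N4-C5 drops to a single bond. You can check all of this on the labels of the two sides.

The step drawn here, read from left to right, is a retro-Diels-Alder loss of dinitrogen from the bicyclic adduct of an azine and an alkene.

What would you expect from these structures alone? The forecaster reasoned that the two breaking bonds would differ. The forecaster reasoned that partial radical or cationic character at C6 would spread over C5 and N4 in an allyl-like way. It reasoned that a similar electron deficiency at C3 would be stabilised less well by its neighbour N4. It concluded that C6-N7 should run ahead of N9-C3. The path should still run in one stage, with a single transition state and no intermediate. The forecaster reasoned that both bonds would have to stretch before the new double bonds could compensate, and it concluded that the transition state should be central. The forecaster also guessed a figure for the barrier from the structures alone.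

Now follow the reaction along its path. What follows is electronic energy at B3LYP-D3(BJ)/def2-SVP in the gas phase wherever nothing else is named, with each barrier counted from the minimum at the reactant end of the path. By bond order is meant the Wiberg bond order in the IAO basis.

Keep your eye on C6-N7 and N9-C3, the two links to the bridge. Where do they stand close to the reactant end? At 2% of the stretch of the path in which the bonds change the electronic energy at B3LYP-D3(BJ)/def2-SVP in the gas phase is 1.7 kcal/mol above the minimum at the reactant end of the path, with C6-N7 at 1.59 Å (bond order 0.87), N9-C3 at 1.56 Å (0.87).

Now go on to the saddle point and look at the same two bonds there. At 27% of that stretch the energy is 7.9 kcal/mol, with C6-N7 at 1.86 Å (bond order 0.56), N9-C3 at 1.80 Å (0.58). At 27% of that stretch the path is not yet at its end: the energy there lies 40.1 kcal/mol above the minimum at the product end of the path. The calculation gives a reaction energy of -32.2 kcal/mol in electronic energy between the minima at the two ends of the path at B3LYP-D3(BJ)/def2-SVP in the gas phase.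

How high is the pass, then? The climb to the saddle point comes out as a barrier in electronic energy above the minimum at the reactant end of the path at B3LYP-D3(BJ)/def2-SVP in the gas phase that comes to 7.9 kcal/mol. Beside it stands a barrier in electronic energy above the minimum at the reactant end of the path at ωB97M-V/def2-TZVP//B3LYP-D3(BJ)/def2-SVP in the gas phase that comes to 11.4 kcal/mol. On the height of the barrier, the blind forecast of 33.0 kcal/mol for the barrier in electronic energy above the minimum at the reactant end of the path at B3LYP-D3(BJ)/def2-SVP in the gas phase came out 25.1 kcal/mol too high.

Where along the way does the transition state lie? The transition state comes at 27% of the stretch of the path in which the bonds change. The blind forecast that the transition state would be central does not hold: judged by how far the bond changes have come, the transition state is early.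

Do the two bonds change together or one after the other? Take each bond in turn and ask where it has reached the midpoint of its change. C6-N7 reaches half of its change at 33% of the stretch of the path in which the bonds change, and N9-C3 reaches half of its change at 35% of that stretch. At the transition state, C6-N7 and N9-C3 are about equally far along. On the sequence, the blind forecast that C6-N7 would change before N9-C3 along the path does not hold: along the path C6-N7 and N9-C3 change together.

Turn now to the shape of the whole path: the forecast that the path would run in one stage holds: the path runs in one stage.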